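`CC(=O)c1ccc([CH2:2]/[CH:7]=[CH:5]\[CH:9]=[CH2:6])cc1`

The bond H2-C6 has to be made and the bond H2-C2 has to be broken in `CC(=O)c1ccc([CH2:2]/[CH:7]=[CH:5]\[CH:9]=[CH2:6])cc1>>CC(=O)c1ccc(/[CH:2]=[CH:7]/[CH:5]=[CH:9]\[CH3:6])cc1`. On the left, H2 is bonded to C2, the carbon that joins the benzene ring to the chain C7, C5, C9, C6, and C6 is a methylene end. On the right, the former H2 is bonded to C6, now a methyl carbon, and C2 stands in a double bond to C7. The chain is rewritten in the same step: C2-C7 rises to a double bond, C7-C5 drops to a single bond, C5-C9 rises to a double bond and C9-C6 drops to a single bond. The benzene ring and its acetyl group are drawn alike on both sides. The step drawn here, read from left to right, is a [1,5]-sigmatropic hydrogen shift.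

The saddle point and the minima on both sides were optimised at B3LYP-D3(BJ)/def2-SVP in the gas phase, and every further level discussed here is a single point on those structures. Two questions are open. How high is the barrier for moving H2 from C2 to C6, and how far does that number differ from level to level? The level is B3LYP-D3(BJ)/def2-SVP in the gas phase, the energies are given in electronic energy and a barrier is counted from the reactant at its lowest located minimum, unless something else is named.

For the geometry's own level, the calculation finds a barrier of 30.8 kcal/mol above the reactant at its lowest located minimum, in electronic energy at B3LYP-D3(BJ)/def2-SVP in the gas phase. The two minima are separated by a reaction energy that comes to -7.8 kcal/mol between the reactant and the product, each at its lowest located minimum, in electronic energy at B3LYP-D3(BJ)/def2-SVP in the gas phase.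

The single points open with the level whose name stands closest to that of the geometry. This level gives a barrier of 32.7 kcal/mol above the reactant at its lowest located minimum, in electronic energy at B3LYP/6-31G(d)//B3LYP-D3(BJ)/def2-SVP in the gas phase. Its energy for the whole step is a reaction energy that comes to -8.9 kcal/mol between the reactant and the product, each at its lowest located minimum, in electronic energy at B3LYP/6-31G(d)//B3LYP-D3(BJ)/def2-SVP in the gas phase. Set against B3LYP-D3(BJ)/def2-SVP, B3LYP/6-31G(d)//B3LYP-D3(BJ)/def2-SVP raises the barrier, counted from the reactant at its lowest located minimum, by 1.9 kcal/mol; both barriers are in electronic energy in the gas phase.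

What do levels with other names give on the same structures? The second single point returns a barrier of 30.0 kcal/mol above the reactant at its lowest located minimum, in electronic energy at PBE0-D3(BJ)/def2-TZVP//B3LYP-D3(BJ)/def2-SVP in the gas phase. For the whole step it has a reaction energy that comes to -7.2 kcal/mol between the reactant and the product, each at its lowest located minimum, in electronic energy at PBE0-D3(BJ)/def2-TZVP//B3LYP-D3(BJ)/def2-SVP in the gas phase. Set against B3LYP-D3(BJ)/def2-SVP, PBE0-D3(BJ)/def2-TZVP//B3LYP-D3(BJ)/def2-SVP moves the barrier, counted from the reactant at its lowest located minimum, by 0.8 kcal/mol: the two values count as about the same; both barriers are in electronic energy in the gas phase.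

The third single point returns a barrier of 33.3 kcal/mol above the reactant at its lowest located minimum, in electronic energy at ωB97X-D/def2-SVP//B3LYP-D3(BJ)/def2-SVP in the gas phase. For the whole step it has a reaction energy that comes to -5.9 kcal/mol between the reactant and the product, each at its lowest located minimum, in electronic energy at ωB97X-D/def2-SVP//B3LYP-D3(BJ)/def2-SVP in the gas phase. Set against B3LYP-D3(BJ)/def2-SVP, ωB97X-D/def2-SVP//B3LYP-D3(BJ)/def2-SVP raises the barrier, counted from the reactant at its lowest located minimum, by 2.5 kcal/mol; both barriers are in electronic energy in the gas phase.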